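The bonds to be made and broken are read from the labelled reaction `C[C:2]#[N+:3][S-:6].C[C:4](c1ncco1)=[O:8]>>C[C:2]1=[N:3][S:6][O:8][C@:4]1(C)c1ncco1`. The step drawn here, read from left to right, is a 1,3-dipolar cycloaddition of a nitrile sulfide to a carbonyl group. This way round is one of two ways in which these two partners could add; calculation alone does not settle which way such partners take in an experiment. In the nitrile sulfide, C2 carries a methyl group and is triply bonded to N3, which bears a formal positive charge; S6, at the end of the chain, bears a formal negative charge. The ketone partner has a carbonyl group made up of C4 and O8, and C4 carries a methyl group and an oxazole ring, attached through the ring carbon that lies between the ring nitrogen and the ring oxygen. Two bonds form: C2-C4 joins the nitrile carbon to the carbonyl carbon, and S6-O8 joins the sulfur to the carbonyl oxygen. C4-O8 drops to a single bond, and C2-N3 is drawn as a double bond in the product. The product is a five-membered ring of C2, N3, S6, O8 and C4, and it carries no formal charges. C4 is now a stereocentre, drawn as one configuration. The geometries are those optimised in the gas phase, and a solvent model enters by single-point energies on them; the barriers told here are electronic energies, all at B3LYP-D3(BJ)/def2-SVP; each barrier stands above the separated molecules. This step has a barrier of 14.7 kcal/mol in the gas phase and one of 17.7 kcal/mol in a conductor-like polarizable continuum model of toluene; that makes a shift of +3.0 kcal/mol. In the class as counted, 52 steps, a median shift of +1.9 kcal/mol is found, and a span of +1.2 kcal/mol to +2.7 kcal/mol for eight of ten; this step, itself not counted, lies above that span; the remark given above for this step is of the kind for which most steps were kept out of such counts. If a further step of this class is in question, add 1.9 kcal/mol to its barrier in the gas phase to estimate the one in the conductor-like model of toluene, in most cases within 0.8 kcal/mol (so far does the span reach from its median); the margin tells how well the one medium's barrier can stand in for the other's, nothing on the continuum model's accuracy. Taking this step as the case, 14.7 kcal/mol plus 1.9 kcal/mol is 16.6 kcal/mol; in the conductor-like model of toluene the calculation finds 17.7 kcal/mol; the two lie 1.1 kcal/mol apart, outside the margin; had nothing been added, 3.0 kcal/mol would lie between the two.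

How often such an estimate holds was counted on some computed cases of the class; for further cases it may hold less often.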